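Which bonds have to be made and broken in `CC(C)C[CH2:7][CH2:3][Se@@:4](C)=[O:2]>>CC(C)C[CH:7]=[CH2:3].C[Se:4][OH:2]`?

As drawn, from left to right, this step is a selenoxide syn elimination.

The new bond is H7-O2, and the two bonds that break are H7-C7 and C3-Se4. H7 passes from C7 to O2, while C3 parts from Se4. C7-C3 rises to a double bond. The left side holds one molecule, a selenoxide. Its Se4 carries a methyl group, C3 and a doubly bonded O2, and it is drawn as a stereocentre. C3 is a methylene group joined to Se4 and C7. C7 is also a methylene group: it holds H7 and one further hydrogen, and its remaining bond leads to an isobutyl chain. The right side holds two molecules. One is an alkene, with C3 as its terminal methylene group and the isobutyl chain on C7. The other is a selenenic acid, in which Se4 holds the methyl group and O2 by single bonds, and O2 holds the former H7.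

The comparison is of electronic energies in the gas phase; reaction energies are differences between the separate, relaxed molecules of the two sides; one set of geometries, optimised at B3LYP-D3(BJ)/def2-SVP, serves both levels. At B3LYP/def2-SVP this step's reaction energy is -5.2 kcal/mol; at B3LYP-D3(BJ)/def2-SVP it is 1.6 kcal/mol: the reaction energy shifts by +6.8 kcal/mol; the two levels give the reaction energy opposite signs. Among the 99 steps counted for this class, the median shift is +8.2 kcal/mol, with eight of ten between +6.4 kcal/mol and +11.7 kcal/mol; this step is among those counted and lies inside that span. Given a further step of the class, add 8.2 kcal/mol to the value at B3LYP/def2-SVP, and the result estimates its reaction energy at B3LYP-D3(BJ)/def2-SVP; the margin is 3.5 kcal/mol (how far the span above reaches from its median); it is the shift's spread that the margin measures: how near either level comes to the true value is another matter. This step by the rule: -5.2 kcal/mol plus 8.2 kcal/mol comes to 3.0 kcal/mol, where B3LYP-D3(BJ)/def2-SVP gives 1.6 kcal/mol; the difference, 1.4 kcal/mol, is inside the margin.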